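The bonds to be made and broken are read from the reaction as drawn: `C[CH:4]=[N+:6]=[N-:9].C[C:7]#[C:2]C=O>>C[C@@H:4]1[N:6]=[N:9][C:7](C)=[C:2]1C=O`.

As drawn, from left to right, this step is a 1,3-dipolar cycloaddition of a diazo compound to an alkyne.

Which bonds are new? C4-C2 forms and N9-C7 forms, each joining an atom of the diazo compound to an atom of the alkyne. Then C4, N6, N9, C7 and C2 make up the five-membered ring of the product.

Which bonds are gone? As drawn, no atom leaves its partner, and no bond breaks. C4-N6, double in the diazo compound, drops to a single bond. C2-C7 is a triple bond in the alkyne and a double bond in the product.

What sits at the reacting atoms? In the diazo compound, C4 carries a methyl group and a hydrogen, N6 a formal positive charge and N9 a formal negative charge. In the alkyne, C7 carries a methyl group and C2 a formyl group.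

What is the product? It is a single molecule with no formal charges, and C4 in it is a stereocentre, drawn with one configuration.

Electronic energies in the gas phase are used throughout; by reaction energy is meant the difference between the separate, relaxed molecules of the two sides; the geometries come from B3LYP-D3(BJ)/def2-SVP and stay the same at both levels.

This step's reaction energy reads -59.7 kcal/mol at B3LYP-D3(BJ)/def2-SVP and -62.4 kcal/mol at ωB97M-V/def2-TZVP: a shift of -2.7 kcal/mol.

In this class, with 479 steps counted, the same change of level shifts the reaction energy by -2.4 kcal/mol in the median, by -4.2 kcal/mol to -0.6 kcal/mol in eight of ten; this step is among those counted and lies inside that span.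

On a further step of the class, take 2.4 kcal/mol off its reaction energy at B3LYP-D3(BJ)/def2-SVP to estimate the one at ωB97M-V/def2-TZVP, with a margin of 1.8 kcal/mol, as far as that span reaches from the median; that margin is on the change of level alone.

Worked on this step, -59.7 kcal/mol less 2.4 kcal/mol makes -62.1 kcal/mol; the calculation at ωB97M-V/def2-TZVP has -62.4 kcal/mol, 0.3 kcal/mol away, inside the margin.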